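In `FC(F)(F)c1cccc([N:1]=[N+:2]=[N-:9])c1.CS(=O)(=O)[C:5]#[N:4]>>CS(=O)(=O)[c:5]1[n:1](-c2cccc(C(F)(F)F)c2)[n:2][n:9][n:4]1`, N1 of the azide carries a phenyl ring with a trifluoromethyl group meta to the azide, and C5 of the cyano group carries the sulfur atom of a methanesulfonyl group. The step drawn here, read from left to right, is a 1,3-dipolar cycloaddition of an organic azide to a cyano group. The azide is a chain of three nitrogen atoms: N1 at the substituted end, N2 in the middle with a formal positive charge, and N9 at the free end with a formal negative charge. In the partner molecule, the sulfur atom bears two oxygen atoms and a methyl group besides its bond to C5. C5 is joined to N4 by a triple bond, and N4 is the terminal atom of the cyano group, with no substituent. Two bonds form: N1-C5 joins the substituted end of the azide to the cyano carbon, and N9-N4 joins the free end of the azide to the cyano nitrogen. What is new in the product is a tetrazole, a five-membered ring of four nitrogen atoms and one carbon atom, closed through these two bonds. In that ring N1 bears the substituted phenyl ring, C5 bears the methanesulfonyl group, and N2, N9 and N4 bear no substituent. C5-N4, drawn triple in the cyano group, is a ring bond in the product, and the product is drawn without formal charges. Both barriers are electronic energies in the gas phase, counted from the separated molecules, on geometries from B3LYP-D3(BJ)/def2-SVP. Between B3LYP-D3(BJ)/def2-SVP and B3LYP-D3(BJ)/def2-TZVP this step's barrier moves by +6.5 kcal/mol: from 9.5 kcal/mol to 16.0 kcal/mol. In its class 31 steps are computed alike, median move +5.4 kcal/mol; the middle eight tenths reach from +4.5 kcal/mol to +7.5 kcal/mol: this step lies inside that span. Take the barrier at B3LYP-D3(BJ)/def2-SVP of a next step computed alike and add the median of its class; the barrier at B3LYP-D3(BJ)/def2-TZVP should lie within 2.1 kcal/mol of that: eight of ten or more of the steps counted came within the allowance. Two distances for this step: 6.5 kcal/mol between its barriers at B3LYP-D3(BJ)/def2-SVP and at B3LYP-D3(BJ)/def2-TZVP as they stand, 1.1 kcal/mol once the median is added (14.9 kcal/mol): the latter is within the allowance. This step belongs to the 31 steps counted.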